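Your question was this: when `C=C(CC)COC(=C)OC` rearranges to `C=C(CC)CCC(=O)OC`, how do the boat path and the chair path compare?

Let us begin with what the drawing tells us, with no energy in sight yet. With labels on the reacting atoms, the molecule reads `CC[C:3](=[CH2:5])[CH2:8][O:9][C:2](OC)=[CH2:4]`. Six atoms take part, and they lie along one chain: C4, C2, O9, C8, C3, C5. C4 is a bare methylene end, joined by a double bond to C2. C2 carries a methoxy group and is bonded to O9. O9 is bonded to the methylene carbon C8, and C8 is bonded to C3. C3 carries the ethyl group and a double bond to C5, the second bare methylene end. Both substituents therefore stand on inner carbons of the chain, C2 and C3, while the two end carbons, C4 and C5, carry only hydrogens.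

Now set that beside the product, `CC[C:3]([CH2:5][CH2:4][C:2](OC)=[O:9])=[CH2:8]`. Try it with a pencil: join the two ends of the chain and cut the link in its middle. C4-C5 forms and O9-C8 breaks. C2-O9 rises to a double bond, and C8-C3 rises to a double bond. C4-C2 drops to a single bond, and C3-C5 drops to a single bond. The bonds of the methoxy and ethyl groups stay as drawn on both sides.

Here is the fork. Both paths make and break exactly these bonds, starting from the same structure. They differ by name: the boat path and the chair path. In each, the reacting atoms form a ring of six atoms at the transition state.

What would one expect from the structures alone? The forecaster reasoned that the boat would suffer eclipsing along the forming and breaking bonds. It argued that substituents on the two inner carbons should not strongly discriminate between the two shapes. It reasoned that the unsubstituted methylene ends would add no penalty to either shape. The forecaster expected that the chair path would have the lower barrier. It expected a gap close to that of the unsubstituted parent ring, slightly reduced by the ethyl and methoxy groups relaxing the boat.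

Now to the calculation: the level is ωB97M-V/def2-TZVP//B3LYP-D3(BJ)/def2-SVP in the gas phase and the energies are given in electronic energy, unless something else is named; a barrier is counted from the reactant at its lowest located minimum. On the order of the two paths, the blind forecast that the chair path would have the lower barrier holds: the barrier in electronic energy above the reactant at its lowest located minimum at ωB97M-V/def2-TZVP//B3LYP-D3(BJ)/def2-SVP in the gas phase on the chair path, 25.2 kcal/mol, is lower than that on the boat path, 28.6 kcal/mol. As to the size of the separation, the blind forecast of 5.0 kcal/mol for the gap by which the chair path would lie below the other, both barriers taken in electronic energy above the reactant at its lowest located minimum at ωB97M-V/def2-TZVP//B3LYP-D3(BJ)/def2-SVP in the gas phase, came out 1.6 kcal/mol too large, which counts as a hit.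

Stated as one gap, the barrier in electronic energy above the reactant at its lowest located minimum at ωB97M-V/def2-TZVP//B3LYP-D3(BJ)/def2-SVP in the gas phase of the boat path lies 3.4 kcal/mol above that of the chair path, and the chair path is favoured over the boat path, of the paths computed. At the product end of the two paths, the reaction energy in electronic energy between the separate, relaxed molecules of the two sides at ωB97M-V/def2-TZVP//B3LYP-D3(BJ)/def2-SVP in the gas phase on the chair path, -36.9 kcal/mol, and that on the boat path, -36.9 kcal/mol, are about the same. With the energies taken at the level of the geometries, the barrier in electronic energy above the reactant at its lowest located minimum at B3LYP-D3(BJ)/def2-SVP in the gas phase on the chair path, 21.2 kcal/mol, is lower than that on the boat path, 23.6 kcal/mol.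

Next come the transition states themselves. One word on terms is due here: by bond order is meant the Wiberg bond order in the IAO basis, by charge the IAO charge, at B3LYP-D3(BJ)/def2-SVP. How far along the way do the two saddle points stand? The transition state is early in both paths.

Take the boat path now. Its saddle point shows 2.56 Å for C4-C5 and 1.89 Å for O9-C8 at the boat transition state, and at the boat transition state, C4-C5 is less advanced than O9-C8. Turn then to the chair path. Its saddle point shows 2.46 Å for C4-C5 and 1.86 Å for O9-C8 at the chair transition state, and at the chair transition state, O9-C8 is further along than C4-C5.

Much is shared between these two structures: the two paths are about the same in the O9-C8 distance, the charge on C4, the charge on O9, the charge on C8 and the charge on C5, all at the transition state. The contrast lies in the forming bond: C4-C5 at the chair transition state, 2.46 Å, is shorter than that bond at the boat transition state, 2.56 Å.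

Does the barrier go along with the C4-C5 distance at the transition state in this pair?

In this pair the lower barrier in electronic energy above the reactant at its lowest located minimum at ωB97M-V/def2-TZVP//B3LYP-D3(BJ)/def2-SVP in the gas phase goes with the shorter C4-C5 distance at the transition state.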